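`CC[C:4]1=[CH:3][CH2:1][C:8](=O)[O:2][C@@H:7]1C`

An ethyl group sits on C4 and a methyl group on the neighbouring C7 in `CC[C:4]1=[CH:3][CH2:1][C:8](=O)[O:2][C@@H:7]1C`, a six-membered ring with one ring oxygen, O2. C4 is also joined by a double bond to C3, which bears one hydrogen, and C7 is a stereocentre bonded to O2 and bearing one hydrogen besides its methyl group. Around the ring, O2 is bonded to C8, the carbon of the ester group, which carries the carbonyl oxygen outside the ring, and C8 is bonded to C1, a methylene group next to C3.

The reaction as drawn is `CC[C:4]1=[CH:3][CH2:1][C:8](=O)[O:2][C@@H:7]1C>>CC/[C:4]([CH:3]=[CH2:1])=[CH:7]/C.O=[C:8]=[O:2]`. Read from left to right, it removes C8 with both of its oxygen atoms as carbon dioxide, `O=[C:8]=[O:2]`, and leaves the open chain `[CH2:1]=[CH:3]/[C:4](=[CH:7]\C)CC`, in which C1, C3, C4 and C7 stand in a row. Two ring bonds break: C1-C8 breaks and C7-O2 breaks. Of the others, C1-C3 rises to a double bond, C4-C7 rises to a double bond and O2-C8 rises to a double bond, while C3-C4 drops to a single bond. Each ring atom stands on exactly two of these six bonds, so the changes run around the whole ring. C7 is no stereocentre in the chain, where it is a doubly bonded carbon. The calculation treats the six changes as one step, with a single saddle point between the ring and the two products.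

Energies are electronic, at B3LYP-D3(BJ)/def2-SVP; the barrier is counted from the minimum at the reactant end of the path; each number in a solvent rests on single points at the gas-phase geometries and is set against the gas phase; 0.5 kcal/mol or less counts as about the same. For this opening of the ring, the calculation finds a barrier of 43.6 kcal/mol in the gas phase. The bond from C8 to its carbonyl oxygen is a double bond on both sides of the arrow. With the conductor-like model, acetonitrile lowers the barrier by 2.5 kcal/mol; toluene lowers it by 1.3 kcal/mol. With SMD, acetonitrile lowers the barrier by 2.0 kcal/mol; toluene lowers it by 0.9 kcal/mol. Which of the two continuum models is used, the conductor-like one or SMD, moves the barrier by no more than 0.5 kcal/mol for either solvent. The ethyl group on C4 and the methyl group on C7 keep their places in `[CH2:1]=[CH:3]/[C:4](=[CH:7]\C)CC`. The charges are IAO charges. The labelled atoms are the six ring atoms of the reactant as drawn, C1, C3, C4, C7, O2 and C8; at them C1-C8 breaks, C7-O2 breaks, each of C1-C3, C4-C7 and O2-C8 rises to a double bond, and C3-C4 drops to a single bond. The labelled atoms bear about as much charge, whatever its sign, at the transition state as at the reactant end of the path. In every 100 steps computed alike whose labelled atoms bear about as much charge, signs aside, at the transition state, acetonitrile in the conductor-like model lowers the barrier in 51, raises it in 16 and leaves it about the same in 33: this step belongs to the 51 with the lower barrier; in SMD acetonitrile lowers this step's barrier.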